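A: The bonds to be made and broken come straight off `C[Si](C)(C)[C:1]1=[CH:6][C:4](=O)[C@H:7]1C#N>>C[Si](C)(C)/[C:1]([CH:6]=[C:4]=O)=[CH:7]\C#N`: C4-C7 breaks, and no atom in the skeleton takes on a new partner.

B: So nothing forms from scratch?

A: Nothing does. The other three changes fall on bonds already present: C4-C6 rises to a double bond, C1-C7 rises to a double bond, and C6-C1 drops to a single bond.

B: What does the reactant look like as drawn?

A: It is a four-membered ring with a ketone carbonyl in it. C4 holds the carbonyl oxygen, C1 carries the trimethylsilyl group, and C7 carries the cyano group and a hydrogen. The ring double bond joins C1 and C6, and C6 bears a hydrogen.

B: And C7 links back to both C1 and C4?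

A: Yes, it closes the ring, and it is the stereocentre of the reactant as drawn. C4-C7 joins the carbonyl carbon to the carbon with the cyano group, and the ring opens at that bond.

B: What does the open chain look like?

A: The atoms now run C7, C1, C6, C4 and then oxygen. One end is a ketene: C4 has double bonds to oxygen and to C6. At the other end, C1 has a double bond to C7, and C7 holds the cyano group. C1 still carries the silyl group, and C6-C1 is the single bond between the two unsaturated ends.

B: What becomes of the stereocentre at C7?

A: It is gone: C7 is drawn as an alkene carbon, and the product is drawn with one definite geometry about its double bond to C1.

B: How high is the way from the ring to the open chain?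

A: Energies are electronic, at B3LYP-D3(BJ)/def2-SVP; the barrier is counted from the minimum at the reactant end of the path; each number in a solvent rests on single points at the gas-phase geometries and is set against the gas phase; 0.5 kcal/mol or less counts as about the same. For this ring opening, the calculation gives a barrier of 17.9 kcal/mol in the gas phase.

B: For acetonitrile, the conductor-like model raises the barrier by 0.8 kcal/mol; SMD raises it by 1.3 kcal/mol.

A: For toluene, the conductor-like model raises the barrier by 0.5 kcal/mol; SMD raises it by 1.0 kcal/mol: the first counts as about the same as in the gas phase.

B: Acetonitrile and toluene leave the barrier about where the other does, 0.3 kcal/mol apart, both in the conductor-like model.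

A: The charges are IAO charges. The labelled atoms are C1, C4, C6 and C7, the carbons of the drawn ring: C4-C7 breaks, C4-C6 and C1-C7 rise to double bonds, and C6-C1 drops to a single bond.

B: The labelled atoms bear 0.12 e more charge, whatever its sign, at the transition state than at the reactant end of the path.

A: Of every 100 steps computed alike whose labelled atoms bear over 0.10 e more charge, signs aside, at the transition state, acetonitrile in the conductor-like model lowers the barrier in 64, leaves it about the same in 20 and raises it in 16: this step is one of the 16 with the higher barrier; in SMD acetonitrile raises this step's barrier.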